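`C[SiH:9](C)[CH2:3][CH:2]=[O:5]>>C[SiH:9](C)[O:5][CH:2]=[CH2:3]`

`C[SiH:9](C)[CH2:3][C:2](CC#N)=[O:5]>>C[SiH:9](C)[O:5][C:2](CC#N)=[CH2:3]`

As drawn, from left to right, either reaction is a 1,3-shift of a silyl group from carbon to oxygen.

Same in both: the silicon Si9 carries two methyl groups and a hydrogen and is bonded to the methylene carbon C3, and C3 is bonded to the carbonyl carbon C2, with C2 double-bonded to O5. Si9-O5 forms and Si9-C3 breaks; C2-O5 drops to a single bond and C3-C2 rises to a double bond. The hydrogen member starts from an aldehyde, with a hydrogen on C2. The cyanomethyl member starts from a ketone, with a cyanomethyl group on C2: a methylene carrying a cyano group. That is the one group changed. C2 keeps its bond to this group throughout, and C2 is neither end of Si9-O5 nor of Si9-C3; it stands next to C3 and O5, which are. The products are silyl enol ethers: O5 links Si9 to C2, and C3 ends as a terminal methylene.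

All barriers here are electronic energies from one level, B3LYP-D3(BJ)/def2-SVP; two barriers that lie 1.0 kcal/mol or less apart count as too close to call; a barrier means, for both members, the height above the reactant at its lowest located minimum; each structure is the one optimised in the gas phase, with the solvent model added by a single-point calculation. In the gas phase one finds a barrier of 35.0 kcal/mol for the hydrogen member and of 36.9 kcal/mol for the cyanomethyl member: the two lie 1.9 kcal/mol apart, and the hydrogen member has the lower barrier. For the hydrogen member the barrier in a conductor-like polarizable continuum model of acetonitrile is 36.0 kcal/mol, for the cyanomethyl member it is 36.0 kcal/mol: the two are the same to the tenth, too close to call. The hydrogen member's barrier moves by +1.0 kcal/mol from the gas phase to the conductor-like model of acetonitrile, the cyanomethyl member's by -0.9 kcal/mol; with its sign, as the cyanomethyl member's barrier less the hydrogen member's, the gap reads +1.9 kcal/mol and then 0.0 kcal/mol: a move of 1.9 kcal/mol. Taking the counted pairs of the class together, 196 pairs of 185 reactions, by size, the median move is 0.8 kcal/mol for a barrier and 0.5 kcal/mol for a gap, and eight gaps of ten move by 0.9 kcal/mol or less; the order that is called in the gas phase, in 127 pairs, stands in the conductor-like model of acetonitrile in 114, is turned round in none and is too close to call in 13; this pair is among those counted. With a further pair of the class in view, take the gap in the gas phase as the estimate of the gap in the conductor-like model of acetonitrile, usually to within 0.9 kcal/mol; against a gap's 0.5 kcal/mol, a barrier's own median move is 0.8 kcal/mol: more, but not twice as much; the 0.9 kcal/mol comes from the spread of the gaps' moves and says nothing of the error of the continuum model. This pair's own move of the gap, 1.9 kcal/mol, lies beyond the 0.9 kcal/mol that covers eight cases of ten; the hydrogen member has the lower barrier in the gas phase; in the conductor-like model of acetonitrile the two are too close to call.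

How often such an estimate holds was counted on some computed cases of the class; for further cases it may hold less often.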